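Which bonds have to be made and broken in `COc1ccc([C:6]#[C:3][CH2:9][O:4][S@:2](C)=O)cc1>>COc1ccc([C:6](=[C:3]=[CH2:9])[S@@:2](C)(=O)=[O:4])cc1`?

As drawn, from left to right, this step is a [2,3] rearrangement of a propargyl sulfinate to an allenyl sulfone.

C6-S2 forms, and it joins an alkyne carbon of the reactant to the sulfur. C9-O4 breaks, and with it goes the link between the methylene carbon and the sulfinate oxygen.

Now let us read the left-hand molecule atom by atom. C6 carries a para-methoxyphenyl ring and is triply bonded to C3. The other partner of C3 is C9, a methylene carbon with two hydrogens. C9 is attached to O4, and O4 to S2. The sulfur has three neighbours here: O4, a methyl group and a doubly bonded oxygen.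

The right-hand molecule is an allene with a methyl sulfone group on one end. C6 holds the para-methoxyphenyl ring and S2, and C6-C3 is drawn as a double bond, where the left-hand side has a triple bond. C3-C9 rises to a double bond, and C9 ends the chain as a terminal methylene group with its two hydrogens. C3 carries no hydrogen and no substituent. O4-S2 rises to a double bond as well. The sulfur has four neighbours on this side: C6, the methyl group, O4 and the second oxygen, both oxygens doubly bonded to it.

At the transition state the reacting atoms form a ring of five atoms.

Electronic energies in the gas phase are used throughout; the geometries come from B3LYP-D3(BJ)/def2-SVP and stay the same at both levels; each reaction energy is taken between the reactant and the product, each at its lowest located minimum.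

This step's reaction energy is 1.8 kcal/mol at B3LYP-D3(BJ)/def2-SVP and -11.6 kcal/mol at B3LYP-D3(BJ)/def2-TZVP; the shift is -13.4 kcal/mol; the two levels give the reaction energy opposite signs.

Within the class, over 78 counted steps, the shift has a median of -14.3 kcal/mol, eight of ten from -15.3 kcal/mol to -13.1 kcal/mol; this step is among those counted and lies inside that span.

As to a further step of the class, the reaction energy at B3LYP-D3(BJ)/def2-TZVP is estimated as the one at B3LYP-D3(BJ)/def2-SVP less 14.3 kcal/mol, usually to within 1.2 kcal/mol (how far the span above reaches from its median); what the margin covers is the shift's spread among the counted steps, not the error of either level.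

Worked on this step, 1.8 kcal/mol less 14.3 kcal/mol makes -12.5 kcal/mol, where B3LYP-D3(BJ)/def2-TZVP gives -11.6 kcal/mol; 0.9 kcal/mol apart, inside the margin.

How often such an estimate holds was counted on some computed cases of the class; for further cases it may hold less often.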